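Student: How does the hydrogen in `Fc1cccc(C2C=CC=C2)c1` get from one ring carbon to its neighbour, and how high is the climb?

Tutor: Start with what is drawn. The labelled reactant is `Fc1cccc([C@H:9]2[CH:4]=[CH:8][CH:2]=[CH:1]2)c1`. C9 is the one saturated carbon of a five-membered ring. It carries H9 and the fluorinated phenyl group, and its two neighbours in the ring are C4 and C1. The remaining ring atoms, C8 and C2, complete the diene. The fluorine stands on the phenyl ring, away from the reacting atoms. In the product, `Fc1cccc([C:9]2=[CH:4][CH:8]=[CH:2][CH2:1]2)c1`, the hydrogen stands on C1, which has become the saturated carbon of the ring. The bond H9-C9 breaks and the bond H9-C1 forms. Around the ring, C9-C4 rises to a double bond and C4-C8 drops to a single bond. Likewise C8-C2 rises to a double bond and C2-C1 drops to a single bond.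

A forecaster who saw only these structures pictured the hydrogen bridging its two carbons on the way across. It reasoned that this is a single pericyclic event, so the two bonds to hydrogen should change together. The path was expected to run in one stage, with no intermediate. The forecaster thought that the aryl group comes into conjugation with the diene only in the product, and that this should shift the transition state toward the reactant side by a small amount. It judged the asymmetry too small to matter, so its guess for the position was central. For the barrier, the forecaster reasoned from what hydrogen migrations of this kind in a cyclopentadiene usually cost, and it expected the aryl group to trim something from that.

Now follow the path itself. Two conventions come ahead of the numbers: barriers are counted from the minimum at the reactant end of the path; unless something else is named they are given in electronic energy, in the gas phase, at B3LYP-D3(BJ)/def2-SVP; and the charges are IAO charges and the bond orders are of Wiberg's kind, in the IAO basis.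

Look at the hydrogen and its two carbons near the reactant end of the path: at 6% of the stretch of the path in which the bonds change the electronic energy at B3LYP-D3(BJ)/def2-SVP in the gas phase is 9.0 kcal/mol above the minimum at the reactant end of the path, with H9-C1 at 1.89 Å (bond order 0.04), H9-C9 at 1.13 Å (0.82).

What about the top of the path? The calculation finds a 23.0 kcal/mol barrier in electronic energy above the minimum at the reactant end of the path at B3LYP-D3(BJ)/def2-SVP in the gas phase. An energy taken on the same geometries yields a 24.1 kcal/mol barrier in electronic energy above the minimum at the reactant end of the path at ωB97M-V/def2-TZVP//B3LYP-D3(BJ)/def2-SVP in the gas phase. Concerning that height, the blind forecast of 24.0 kcal/mol for the barrier in electronic energy above the minimum at the reactant end of the path at B3LYP-D3(BJ)/def2-SVP in the gas phase came out 1.0 kcal/mol too high, which counts as a hit. As for where the saddle point lies, the blind forecast that the transition state would be central holds: judged by how far the bond changes have come, the transition state is central.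

Beyond the top, keep watching the same two distances and their bond orders: at 73% of the stretch of the path in which the bonds change the electronic energy at B3LYP-D3(BJ)/def2-SVP in the gas phase is 15.7 kcal/mol above the minimum at the reactant end of the path, with H9-C1 at 1.18 Å (bond order 0.70), H9-C9 at 1.54 Å (0.17).

Two questions remain, the sequence of the two bonds to hydrogen and the form of the path. The sequence: the blind forecast that the two bonds would change together along the path is left without a verdict here. The forecast that the path would run in one stage holds: the path has a single stage.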